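`CC1(C)CC[C@@H](O)[C@](C)([OH:1])[C@@]12CC=C(C=O)CC2.CC(C)[C:2](=O)[n+:9]1ccc(N2CCCC2)cc1.CC(C)C(=O)[O-:6]`

Bonds to track: O1-C2, H1-O6, C2-N9 and O1-H1, with their heavy atoms all labelled in the reaction as drawn, `CC1(C)CC[C@@H](O)[C@](C)([OH:1])[C@@]12CC=C(C=O)CC2.CC(C)[C:2](=O)[n+:9]1ccc(N2CCCC2)cc1.CC(C)C(=O)[O-:6]>>CC(C)[C:2](=O)[O:1][C@@]1(C)[C@H](O)CCC(C)(C)[C@]12CC=C(C=O)CC2.CC(C)C(=O)[OH:6].c1c[n:9]ccc1N1CCCC1`. O1-C2 and H1-O6 form; C2-N9 and O1-H1 break. In kind, the step is an acyl transfer from an acyl pyridinium ion to an alcohol, with a carboxylate taking the proton.

Now the neighbours. O1 is a hydroxyl oxygen on a ring carbon that also carries a methyl group. That carbon is bonded on one side to the spiro carbon and on the other to a ring carbon with a second hydroxyl group, which stays a hydroxyl group in the product. The aldehyde group on the other ring also stays as drawn. C2 is the acyl carbon of the isobutyryl pyrrolidinopyridinium: it carries the carbonyl oxygen and an isopropyl group, and it is bonded to N9, the ring nitrogen with the formal positive charge. The pyrrolidine ring sits on the pyridine carbon opposite N9. O6 belongs to the isobutyrate and bears the formal negative charge. In the reactants H1 sits on O1; in the products it sits on O6.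

Note for later: GFN2-xTB yielded the bond orders, of Wiberg's kind.

What do I need from the saddle point? How long are the four bonds there? Is H1 nearer to O1 or to O6? Is C2 nearer to O1 or to N9?

For reference, the two bonds that break show C2-N9 at 1.45 Å at the path's start and an O1-H1 distance of 1.00 Å at the reactant end. The computed saddle point shows O1-C2 measuring 1.91 Å and H1-O6 at 1.15 Å and C2-N9 at 1.53 Å and O1-H1 at 1.29 Å. How much bonding do those distances carry? The forming bonds carry an O1-C2 bond order of 0.39 and an H1-O6 bond order of 0.50. The breaking bonds carry a C2-N9 bond order of 0.82 and an O1-H1 bond order of 0.32. For comparison, the product side shows O1-C2 of length 1.33 Å at the path's end and an H1-O6 distance of 0.98 Å at the product end of the path.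

Next, the energies: how high is the barrier, and what is the balance between the two sides? The coordinates and energies were taken from a neural network potential, OrbMol v2. The potential imitates ωB97M-V with def2-TZVPD. The electronic energies were corrected by a small network trained on related steps at the potential's target DFT level. Energies are gas-phase electronic energy, measured from the reactant-side minimum; in that minimum the molecules form a single complex. The climb comes out as a barrier of 20.3 kcal/mol. For the step as a whole, the computation gives a reaction energy of -9.8 kcal/mol between the path's two minima, with the products together as one complex. Only one starting arrangement and conformer of the partners was followed. Zero-point energy is not part of the electronic energies, while a hydrogen moves in this step. The drawing leaves out a hydrogen bond from a hydroxyl hydrogen that stays on its atom to a carbonyl oxygen (one bond from C2), present at the transition state and at the end. The path ends with the pyridine off the carbon, and a shallow adduct in between cannot be ruled out at the reference level.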